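`FC(F)(F)[C:7]([CH:8]=[CH2:5])=[CH2:9].C1CC1[CH:2]=[O:4]>>FC(F)(F)[C:7]1=[CH:8][CH2:5][O:4][C@@H:2](C2CC2)[CH2:9]1`

`C[C:7]([CH:8]=[CH2:5])=[CH2:9].C1CC1[CH:2]=[O:4]>>C[C:7]1=[CH:8][CH2:5][O:4][C@H:2](C2CC2)[CH2:9]1`

Each of the two reactions drawn here, read from left to right, is a hetero-Diels-Alder reaction of a diene with a heterodienophile.

Both reactions share the same aldehyde, cyclopropanecarbaldehyde, whose carbon C2 bears a cyclopropyl ring and is double-bonded to O4. Both also share a four-carbon diene chain, in which the double bonds C8-C5 and C9-C7 are joined through the single bond C7-C8. The bond changes are the same in the trifluoromethyl member and the methyl member. Two bonds form: C9-C2 joins one diene end to the carbonyl carbon, and C5-O4 joins the other diene end to the carbonyl oxygen. No bond is drawn as breaking. C2-O4 drops to a single bond, as do C9-C7 and C8-C5, while C7-C8 rises to a double bond. The one group that is changed stands on C7: a trifluoromethyl group in the trifluoromethyl member, a methyl group in the methyl member. C7 is an inner carbon of the diene and receives neither new bond; it lies next to C9, which receives one. Each product is a six-membered ring of five carbons and one oxygen, running C7, C8, C5, O4, C2, C9. Its one double bond is C7-C8, the changed group remains on C7, and the cyclopropyl ring remains on C2, now a stereocentre.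

No structure is optimised anew for either level: the geometries are those of B3LYP-D3(BJ)/def2-SVP; all barriers here are electronic energies in the gas phase; which barrier is the lower is said only for gaps over 1.0 kcal/mol; both members' barriers are counted from the separated molecules. At B3LYP-D3(BJ)/def2-SVP the calculation gives 21.8 kcal/mol for the trifluoromethyl member and 23.2 kcal/mol for the methyl member: the two lie 1.4 kcal/mol apart, and the trifluoromethyl member has the lower barrier. At ωB97M-V/def2-TZVP, the trifluoromethyl member has a barrier of 27.3 kcal/mol and the methyl member one of 27.9 kcal/mol: 0.6 kcal/mol apart, and so too close to call. Set against B3LYP-D3(BJ)/def2-SVP, ωB97M-V/def2-TZVP moves the trifluoromethyl member's barrier by +5.5 kcal/mol and the methyl member's by +4.7 kcal/mol; the gap between the two, counted as the methyl member's barrier less the trifluoromethyl member's, changes from +1.4 kcal/mol to +0.6 kcal/mol, by 0.8 kcal/mol. Taking the counted pairs of the class together, 509 pairs of 516 reactions, the same change of level moves a barrier by 5.1 kcal/mol in the median and a pair's gap by 0.5 kcal/mol, sizes without sign; eight of ten gaps move by 0.9 kcal/mol or less; counted over the 357 pairs whose gap is called at B3LYP-D3(BJ)/def2-SVP: the same order at ωB97M-V/def2-TZVP in 331, the other order in 1, too close to call in 25; this pair is among those counted. If a further pair of this class is in question, the gap at B3LYP-D3(BJ)/def2-SVP stands for the gap at ωB97M-V/def2-TZVP, give or take 0.9 kcal/mol in eight cases of ten; against a gap's 0.5 kcal/mol, a barrier's own median move is 5.1 kcal/mol: twice as much or more; these numbers are on the change of level alone, not on how true either level is. This pair's gap moves by 0.8 kcal/mol, within the 0.9 kcal/mol that eight of ten keep; the pair's order, called at B3LYP-D3(BJ)/def2-SVP, comes too close to call at ωB97M-V/def2-TZVP.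

How often such an estimate holds was counted on some computed cases of the class; for further cases it may hold less often.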